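`c1cc([C@H:7]([CH:2]=[CH2:4])[O:3][C:1]#[N:6])ccn1`

N6-C4 has to be made and O3-C7 has to be broken in `c1cc([C@H:7]([CH:2]=[CH2:4])[O:3][C:1]#[N:6])ccn1>>c1cc(/[CH:7]=[CH:2]/[CH2:4][N:6]=[C:1]=[O:3])ccn1`.

The step drawn here, read from left to right, is a [3,3]-sigmatropic rearrangement of an allylic cyanate or thiocyanate to an isocyanate or isothiocyanate.

What is the reactant? It is an allylic cyanate. C7 is a stereocentre and carries four different groups: a hydrogen, a pyridine ring, the vinyl group and O3. In the vinyl group, C2 bears one hydrogen and is double-bonded to C4, the methylene end, which bears two. O3 carries the cyano group, in which C1 is triple-bonded to the terminal nitrogen N6. The pyridine ring has six ring atoms, five carbons and one nitrogen, and that nitrogen stands opposite the ring carbon bound to C7.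

How do the two ends of the new bond stand to each other? N6 and C4 are the two ends of one open chain, N6, C1, O3, C7, C2, C4, and five bonds separate them. O3-C7, the bond that breaks, is the middle bond of that chain. At the saddle point these six reacting atoms form a ring.

What happens to the other four bonds of the chain? C2-C4 drops to a single bond, and C7-C2 rises to a double bond. C1-O3 rises to a double bond as well. N6-C1, a triple bond in the reactant, is a double bond in the product.

What is new in the product? C4 is now a methylene group bearing the isocyanate nitrogen N6, and C1 bears double bonds to both N6 and O3. The new double bond C7-C2 is drawn trans, with the pyridine ring on C7 and C4 on C2 across it. C7 keeps its hydrogen and the pyridine ring, and it is a stereocentre in the reactant alone.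

Both barriers are electronic energies in the gas phase, counted from the reactant at its lowest located minimum, on geometries from B3LYP-D3(BJ)/def2-SVP.

This step's barrier is 18.0 kcal/mol at M06-2X/def2-TZVP and 16.1 kcal/mol at ωB97M-V/def2-TZVP: it moves by -1.9 kcal/mol.

Over 165 steps of the class, computed alike, that change has a median of -2.2 kcal/mol; its middle eight tenths run from -2.8 kcal/mol to -1.1 kcal/mol: this step lies inside that span.

In eight of ten or more of these steps the class's median, added to the barrier at M06-2X/def2-TZVP, gave the barrier at ωB97M-V/def2-TZVP to within 1.1 kcal/mol: on a next step of the class computed alike allow for that much.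

For this step too the sum came within the allowance: 15.8 kcal/mol, 0.3 kcal/mol from its barrier at ωB97M-V/def2-TZVP.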